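The forecaster had the structures, the list of changing bonds and the question, and it had no number from the calculation. The step as drawn is `c1c(/[N:9]=[CH:7]\c2nc3c(n(C)c(=O)n(c3[nH]c2=O)C)=O)ccc(c1)F.[CH:6](=[CH:1]\C)/[N:11]1CCC[C@H]1[C:2]([OH:10])=O>>O=[C:2]([O-:10])[C@@H]1CCC/[N+:11]1=[CH:6]\[C@H:1]([C@@H:7]([NH:9]c1ccc(F)cc1)c1c(=O)[nH]c2c(c(=O)n(C)c(n2C)=O)n1)C`. The drawing shows an addition of a proline enamine to an imine. C7 and N9 are the imine carbon and imine nitrogen of the substrate. C1 and C6 are the double-bonded carbons of the propanal proline enamine, and O10 and H10 belong to its carboxylic acid group. Two bonds form, C7-C1 and N9-H10, and one breaks, H10-O10. The product carries a formal positive charge on N11 and a formal negative charge on O10.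

The forecaster reasoned that the fused heterocycle on C7 should strongly activate the imine, and that the fluorophenyl group on N9 should add a little pull. It thought the enamine electron-rich. It assumed that the acid is in contact with N9 in the reactants and that the partners are thereby preorganised. It pictured an early transition state and expected these features to keep the barrier down. The forecaster reasoned that charge separation would be paid for only by ion pairing within the molecules, and that this should cost some height. For the proton, the forecaster expected the two events to be concerted and asynchronous, with the carbon-carbon bond the further advanced. It reasoned that N9 should become more basic as C1 bonds to C7 and should pull H10 from the acid. The forecaster mistakenly judged a carboxylic acid to be a poor proton donor, though the group is known to be an effective one in proline catalysis. It expected H10 to lie shared between O10 and N9 at the saddle point and to lean toward O10.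

For the energies, values are gas-phase electronic energy, counted from the partners' complex, where nothing else is named. The structures and energies rest on OrbMol v2, a neural network potential. This step carries a -11.1 kcal/mol reaction energy from one end of the path to the other. The saddle point presents a barrier that comes to 17.1 kcal/mol. The blind guess of 10.0 kcal/mol for the barrier lay 7.1 kcal/mol too low. The path was followed from a single initial conformer.

For the state of the bonds, the bond orders are Wiberg's, computed with GFN2-xTB. The enamine portion shows a C6-C1 bond order of 1.45 at the transition state and an N11-C6 bond order of 1.37. The imine and the carboxyl group show a C7-N9 bond order of 1.43 and an O10-C2 bond order of 1.41. The forming carbon-carbon bond has a C7-C1 bond order of 0.25. Its geometry gives C7-C1 at 2.33 Å at the saddle, beside C7-C1 measuring 1.55 Å at the path's end.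

Around H10, the saddle point shows an N9-H10 bond order of 0.76 in the transition structure. The product has N9-H10 measuring 1.02 Å at the path's end, and the saddle point has N9-H10 measuring 1.07 Å in the transition structure. The guess of 1.38 Å for N9-H10 turned out 0.31 Å too long. On the oxygen side, the saddle point shows an H10-O10 bond order of 0.12. The reactant has H10-O10 of length 0.98 Å at the path's start, and the saddle point has H10-O10 of length 1.56 Å at the saddle point. The forecast of 1.15 Å for H10-O10 came out 0.41 Å too short. The guess that the carbon-carbon bond would be the further advanced did not hold, as the proton transfer is ahead at the saddle point. The potential was trained to match ωB97M-V with def2-TZVPD. The energy of the saddle point was lowered by three tenths of a kcal/mol, to agree with DFT on steps of this kind.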